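Two bonds have to be made in `C[CH:6]=[N+:9]=[N-:2].CS[C:4]#[C:1]C>>CS[C:4]1=[C:1](C)[C@@H:6](C)[N:9]=[N:2]1`: C6-C1 and N2-C4. C6 is the carbon of the first reactant and bears a methyl group and a hydrogen, N2 is the terminal nitrogen, and N9 stands between them. C1 and C4 are the two alkyne carbons; C1 carries a methyl group and C4 the methylthio group. Nothing is drawn as breaking outright: C6-N9 drops to a single bond, and C1-C4 drops to a double bond. In the product, C4, C1, C6, N9 and N2 make up a ring of five atoms, and C6 carries its hydrogen, its methyl group and bonds to C1 and N9. As drawn, from left to right, this step is a 1,3-dipolar cycloaddition of a diazo compound to an alkyne.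

The saddle point of this step was located at B3LYP-D3(BJ)/def2-SVP, and there the reacting atoms form a ring of five atoms. The minima on both sides were optimised at that level as well, and every other level below is a single point on those geometries. How high is the barrier at each level? Which way does each single point shift it, and by how much? Energies are given in electronic energy at B3LYP-D3(BJ)/def2-SVP in the gas phase and a barrier is counted from the separated molecules, unless something else is named.

The single points can be taken one at a time, beginning with a level that has its own functional and its own basis set. Set against B3LYP-D3(BJ)/def2-SVP, M06-2X/6-311+G(d,p)//B3LYP-D3(BJ)/def2-SVP raises the barrier, counted from the separated molecules, by 2.6 kcal/mol; both barriers are in electronic energy in the gas phase. One further level keeps the basis set of the geometry's own level. Set against B3LYP-D3(BJ)/def2-SVP, PBE0-D3(BJ)/def2-SVP//B3LYP-D3(BJ)/def2-SVP moves the barrier, counted from the separated molecules, by 0.6 kcal/mol: the two values count as about the same; both barriers are in electronic energy in the gas phase. The remaining two levels share a basis set with each other. Set against B3LYP-D3(BJ)/def2-SVP, ωB97M-V/def2-TZVP//B3LYP-D3(BJ)/def2-SVP raises the barrier, counted from the separated molecules, by 3.0 kcal/mol; both barriers are in electronic energy in the gas phase. For its partner level, set against B3LYP-D3(BJ)/def2-SVP, ωB97X-D/def2-TZVP//B3LYP-D3(BJ)/def2-SVP raises the barrier, counted from the separated molecules, by 5.3 kcal/mol; both barriers are in electronic energy in the gas phase.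

The barriers themselves come next, in the order of levels just taken. With the saddle point and the minima on both sides kept as optimised at B3LYP-D3(BJ)/def2-SVP, the barrier in electronic energy above the separated molecules in the gas phase comes to 11.4 kcal/mol at B3LYP-D3(BJ)/def2-SVP, 14.0 kcal/mol at M06-2X/6-311+G(d,p), 10.8 kcal/mol at PBE0-D3(BJ)/def2-SVP, 14.4 kcal/mol at ωB97M-V/def2-TZVP and 16.7 kcal/mol at ωB97X-D/def2-TZVP.

What remains is the energy between the two sides of the equation, from the diazo reactant and the alkyne to the ring. For the geometry's own level, the calculation arrives at a reaction energy of -55.9 kcal/mol at B3LYP-D3(BJ)/def2-SVP in the gas phase, in electronic energy, between the separate, relaxed molecules of the two sides. The first two single points give a reaction energy of -57.1 kcal/mol at M06-2X/6-311+G(d,p)//B3LYP-D3(BJ)/def2-SVP in the gas phase, in electronic energy, between the separate, relaxed molecules of the two sides and a reaction energy of -64.3 kcal/mol at PBE0-D3(BJ)/def2-SVP//B3LYP-D3(BJ)/def2-SVP in the gas phase, in electronic energy, between the separate, relaxed molecules of the two sides. The pair that shares a basis set gives a reaction energy of -58.5 kcal/mol at ωB97M-V/def2-TZVP//B3LYP-D3(BJ)/def2-SVP in the gas phase, in electronic energy, between the separate, relaxed molecules of the two sides and a reaction energy of -56.2 kcal/mol at ωB97X-D/def2-TZVP//B3LYP-D3(BJ)/def2-SVP in the gas phase, in electronic energy, between the separate, relaxed molecules of the two sides.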